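Which bonds have to be broken and which have to be made in `COc1cccc([C:7]2=[C:6](C)[CH2:8][N:2]=[N:1][CH2:5]2)c1>>COc1cccc([C:7]([C:6](C)=[CH2:8])=[CH2:5])c1.[N:2]#[N:1]`? The step drawn here, read from left to right, is a retro-Diels-Alder loss of dinitrogen from a 3,6-dihydropyridazine to a diene. Take the breaking bonds at once: C8-N2 breaks, and C5-N1 breaks. Does any bond join two atoms that were unbonded in the reactant? None does: every other change is a change of order between atoms that are already neighbours.

Now look at the reactant, `COc1cccc([C:7]2=[C:6](C)[CH2:8][N:2]=[N:1][CH2:5]2)c1`. You have a ring of six atoms, and you can walk round it: C7, C6, C8, N2, N1, C5, and back to C7. Two double bonds stand in that ring, one between C6 and C7, the other between N1 and N2. C8 and C5 are methylene carbons, and each of them links a nitrogen to the carbon side of the ring.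

What does the ring carry at these atoms? C6 bears a methyl group. C7 bears a benzene ring, and that benzene ring has a methoxy group meta to the point of attachment. So neither C6 nor C7 has a hydrogen, and N1 and N2 have no substituent at all. Now read the neighbours of the two breaking bonds. C8 stands next to the methyl-bearing C6, and C5 stands next to C7 with its benzene ring, so the two methylene carbons differ in what stands beside them.

Where do the atoms go? N1 and N2 leave as dinitrogen, `[N:2]#[N:1]`, and N1-N2 rises to a triple bond. The four carbons left behind form the chain C5, C7, C6, C8, and that chain is the diene `[CH2:8]=[C:6](C)[C:7](=[CH2:5])c1cccc(OC)c1`. C7-C5 rises to a double bond. C8-C6 rises to a double bond. C6-C7 drops to a single bond. What has happened to the substituents? The methyl group is still on C6, and the benzene ring with its methoxy group is still on C7. C5 and C8 are now the two methylene ends of the diene. One molecule has become two, and no atom carries a formal charge on either side.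

Counted from the minimum at the reactant end of the path, the energies are electronic, at B3LYP-D3(BJ)/def2-SVP in the gas phase; how far a bond has come is measured by the share made of its change in Wiberg bond order from end to end of the path. This step's barrier is 11.9 kcal/mol and its reaction energy -30.2 kcal/mol. The saddle point in numbers: C8-N2 1.90 Å (bond order 0.55) and C5-N1 1.80 Å (bond order 0.60). 40%: so far, on the mean, the two breaking bonds have come at the saddle point; over 274 steps of the class, computed alike, the median is 38%, and the middle eight tenths run from 35% to 41%: this step lies at the upper edge of that span, within a point of its end. Of these steps the half with a reaction energy of -31.5 kcal/mol or under has its saddle points at a median of 38%, the other half at 39%: within a point of each other: in this class the two halves do not part; this step is of the less downhill half. Beside two other classes computed alike, from the most downhill on, each with its median reaction energy and the median of how far the bonds have come at its saddle points: this step's class, 274 steps: -31.5 kcal/mol, 38%; a [2+2] cycloaddition of two ketenes to a cyclobutane-1,3-dione, 68 steps: -27.8 kcal/mol, 39%; a [2+2] cycloreversion of a beta-lactam to an alkene and an isocyanate, 34 steps: +13.8 kcal/mol, 66%. Within 3 points of the median of this step's class: there lie eight of ten or more of its steps, and so much a next step of the class has to allow for. With the geometries unchanged, a better level, ωB97M-V/def2-TZVP, gives this step a reaction energy of -35.3 kcal/mol. At ωB97M-V/def2-TZVP the median reaction energy for this step's class would be about -36 kcal/mol in place of -31.5 kcal/mol.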